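Question: how does the barrier of the cycloaddition of `[CH:2]#[N+:9][CH2-:7]` to `C[C:3]1=[CH:8]C1` move when the same set of optimised structures is evaluated at other levels of theory?

At the saddle point the reacting atoms C2, N9, C7, C8 and C3 form a ring of five. The labelled reaction is `[CH:2]#[N+:9][CH2-:7].C[C:3]1=[CH:8]C1>>C[C@@:3]12C[C@@H:8]1[CH2:7][N:9]=[CH:2]2`. In `[CH:2]#[N+:9][CH2-:7]` the nitrogen N9 carries a formal positive charge and sits between the two carbon ends C2 and C7, of which C7 carries the formal negative charge. In `C[C:3]1=[CH:8]C1` the double bond C3-C8 lies inside a three-membered ring, and C3 bears the methyl group. Two new bonds are needed: C2-C3 forms and C7-C8 forms. The bond C2-N9 goes from a triple to a double bond; the bond C3-C8 drops to a single bond, and it remains part of the three-membered ring in the product `C[C@@:3]12C[C@@H:8]1[CH2:7][N:9]=[CH:2]2`, where it is shared with the new ring.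

The saddle point and the minima on both sides were optimised at B3LYP-D3(BJ)/def2-SVP in the gas phase; every other level is a single point on those structures. How high is the barrier at each level, and how large is the energy of reaction? As a convention for the energies, barriers are counted from the separated molecules; unless something else is named they are given in electronic energy, in the gas phase, at B3LYP-D3(BJ)/def2-SVP.

For the geometry's own level the calculation gives a barrier of 2.6 kcal/mol in electronic energy above the separated molecules at B3LYP-D3(BJ)/def2-SVP in the gas phase. Taking one functional through its basis sets, the calculation gives a barrier of 3.9 kcal/mol in electronic energy above the separated molecules at M06-2X/def2-SVP//B3LYP-D3(BJ)/def2-SVP in the gas phase. Next comes a barrier of 3.7 kcal/mol in electronic energy above the separated molecules at M06-2X/6-311+G(d,p)//B3LYP-D3(BJ)/def2-SVP in the gas phase. Then the calculation gives a barrier of 5.0 kcal/mol in electronic energy above the separated molecules at M06-2X/def2-TZVP//B3LYP-D3(BJ)/def2-SVP in the gas phase. The remaining functional yields a barrier of 3.2 kcal/mol in electronic energy above the separated molecules at ωB97M-V/def2-SVP//B3LYP-D3(BJ)/def2-SVP in the gas phase.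

Now the reaction energies, in the same order. The calculation gives a reaction energy of -94.0 kcal/mol in electronic energy between the separate, relaxed molecules of the two sides at B3LYP-D3(BJ)/def2-SVP in the gas phase. It gives a reaction energy of -99.2 kcal/mol in electronic energy between the separate, relaxed molecules of the two sides at M06-2X/def2-SVP//B3LYP-D3(BJ)/def2-SVP in the gas phase. Next is a reaction energy of -98.7 kcal/mol in electronic energy between the separate, relaxed molecules of the two sides at M06-2X/6-311+G(d,p)//B3LYP-D3(BJ)/def2-SVP in the gas phase. Then comes a reaction energy of -96.1 kcal/mol in electronic energy between the separate, relaxed molecules of the two sides at M06-2X/def2-TZVP//B3LYP-D3(BJ)/def2-SVP in the gas phase. The calculation also gives a reaction energy of -104.4 kcal/mol in electronic energy between the separate, relaxed molecules of the two sides at ωB97M-V/def2-SVP//B3LYP-D3(BJ)/def2-SVP in the gas phase.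

What remains is the shift of each barrier against the geometry's own level. According to the calculation, going from B3LYP-D3(BJ)/def2-SVP to M06-2X/def2-SVP//B3LYP-D3(BJ)/def2-SVP, in electronic energy in the gas phase, raises the barrier, counted from the separated molecules, by 1.3 kcal/mol. Going from B3LYP-D3(BJ)/def2-SVP to M06-2X/6-311+G(d,p)//B3LYP-D3(BJ)/def2-SVP, in electronic energy in the gas phase, raises the barrier, counted from the separated molecules, by 1.1 kcal/mol. Going from B3LYP-D3(BJ)/def2-SVP to M06-2X/def2-TZVP//B3LYP-D3(BJ)/def2-SVP, in electronic energy in the gas phase, raises the barrier, counted from the separated molecules, by 2.4 kcal/mol. Going from B3LYP-D3(BJ)/def2-SVP to ωB97M-V/def2-SVP//B3LYP-D3(BJ)/def2-SVP, in electronic energy in the gas phase, moves the barrier, counted from the separated molecules, by 0.6 kcal/mol, which counts as about the same.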